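Two bonds have to be made in `N#C[C:6]#[N+:3][O-:8].N#C/[CH:7]=[CH:4]/Cl>>N#C[C:6]1=[N:3][O:8][C@@H:7](C#N)[C@@H:4]1Cl`: C6-C4 and O8-C7. As drawn, from left to right, this step is a 1,3-dipolar cycloaddition of a nitrile oxide to an alkene. In `N#C[C:6]#[N+:3][O-:8]` a cyano group stands on C6, C6 is triply bonded to N3, N3 carries a formal positive charge and O8 a formal negative one. In `N#C/[CH:7]=[CH:4]/Cl` C7 and C4 share a double bond and each bears one hydrogen; C7 carries a cyano group and C4 a chlorine atom, and these two groups stand trans across the double bond as drawn. The new bonds join the ends of the two molecules: O8 attaches to the cyano-bearing C7, and C6 attaches to the chlorine-bearing C4. C6-N3 drops to a double bond, and C4-C7 drops to a single bond. The formal charges on N3 and O8 are gone in `N#C[C:6]1=[N:3][O:8][C@@H:7](C#N)[C@@H:4]1Cl`, a neutral ring of five atoms in the sequence C6, N3, O8, C7, C4. In this ring C7 and C4 are drawn as stereocentres. The geometries are those optimised in the gas phase, and a solvent model enters by single-point energies on them; each barrier stands above the separated molecules; the barriers told here are electronic energies, all at B3LYP-D3(BJ)/def2-SVP. For this step a barrier of 13.6 kcal/mol in the gas phase stands beside one of 14.3 kcal/mol in a conductor-like polarizable continuum model of acetonitrile; the shift with the change of medium is +0.7 kcal/mol. In the class as counted, 1,540 steps, eight of ten shifts lie from +0.8 kcal/mol to +3.0 kcal/mol, around a median of +1.6 kcal/mol; this step is one of the counted; it lies below that span. For a further step that belongs to this class, the estimate of the barrier in the conductor-like model of acetonitrile is the value in the gas phase plus 1.6 kcal/mol; the margin that goes with the estimate is 1.4 kcal/mol, the farthest that the span runs from its median; the margin takes up the spread of the shift: how near a continuum model comes to a real solvent is another matter; at 1.4 kcal/mol the margin is over half of the median's 1.6 kcal/mol: the rule says which way the barrier shifts rather than how far. On the present step 13.6 kcal/mol plus 1.6 kcal/mol comes out at 15.2 kcal/mol; the barrier computed in the conductor-like model of acetonitrile is 14.3 kcal/mol, and that leaves 0.9 kcal/mol, inside the margin; with nothing added the gap would be 0.7 kcal/mol: on this step the rule does worse than leaving the barrier as it is; a step past the span's end nearer the median may still be inside the margin, which goes by the longer side.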